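Start with what sits at the reacting atoms. In the ketene `COC[C:7](COC)=[C:3]=O`, C7 carries two methoxymethyl groups and is double bonded to C3. Each of those groups is attached to C7 through its methylene carbon, and its ether oxygen sits on that methylene carbon. C3 is the central carbon of the ketene, the one between C7 and the oxygen. The alkyne `[CH:4]#[CH:6]` has one hydrogen on C4 and one on C6. The product is `COC[C:7]1(COC)[C:3](=O)[CH:4]=[CH:6]1`. The step drawn here, read from left to right, is a [2+2] cycloaddition of a ketene with an alkyne to a cyclobutenone.

Now the bonds, one by one. Two bonds form, and they join the two molecules at both ends of the alkyne. C7-C6 forms, which gives C7 four carbon neighbours. C3-C4 forms, and C3 ends as the ketone carbon of the product. C7-C3 drops to a single bond. C4-C6, triple in the alkyne, is a double bond in the product. The product has a four-membered ring made of carbon atoms alone.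

The zero of every barrier is the separated molecules; nothing was optimised in a solvent model: the gas-phase geometries are kept, and the energy in such a model is computed on them as they are; all barriers rest on electronic energies from B3LYP-D3(BJ)/def2-SVP. For this step a barrier of 27.9 kcal/mol in the gas phase stands beside one of 25.9 kcal/mol in a conductor-like polarizable continuum model of acetonitrile; that makes a shift of -2.0 kcal/mol. With 80 steps of this class counted, the shift of the barrier has -1.7 kcal/mol as its median and -3.2 kcal/mol to -0.4 kcal/mol as the span of eight in ten; this step belongs to those counted and lies within that span. Where a further step of this class comes in, the barrier in the conductor-like model of acetonitrile is estimated as the one in the gas phase less 1.7 kcal/mol; that estimate has a margin of 1.5 kcal/mol (so far does the span reach from its median); the margin tells how well the one medium's barrier can stand in for the other's, nothing on the continuum model's accuracy; more than half of the median shift is margin here (1.5 kcal/mol of 1.7 kcal/mol): the direction carries to a further step, the size much less so. Carried out on this step, the rule gives 27.9 kcal/mol less 1.7 kcal/mol, that is 26.2 kcal/mol; the calculation in the conductor-like model of acetonitrile gives 25.9 kcal/mol; the two lie 0.3 kcal/mol apart, inside the margin; the barrier in the gas phase, left as it is, lies 2.0 kcal/mol from the value computed in the conductor-like model of acetonitrile.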